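Let us begin with the groups as drawn in `Cl[C:2]1=[CH:8]C[CH:3]=[CH:1]1.C1COC([CH:9]=[O:4])O1>>Cl[C:2]1=[CH:1][C@@H:3]2C[C@H:8]1[C@@H:9](C1OCCO1)[O:4]2`. The chlorine sits on C2, in a five-membered carbon ring where C2 is double-bonded to C8 and C1 is double-bonded to C3. A methylene carbon links C3 and C8. In the other molecule, the carbonyl carbon C9 is double-bonded to O4 and carries a five-membered ring with two oxygens.

The step drawn here, read from left to right, is a hetero-Diels-Alder reaction of a diene with a heterodienophile.

We see that C8-C9 forms and C3-O4 forms. C9-O4 drops to a single bond, C8-C2 drops to a single bond, C1-C3 drops to a single bond, and C2-C1 rises to a double bond. At the transition state the reacting atoms form a ring of six atoms, exo.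

How hard should this be? The forecaster reasoned that an aldehyde should be a poor partner for a diene with no acid present to activate its oxygen. The forecaster thought that the strong carbon-oxygen pi bond would overlap poorly with the diene. The forecaster argued that the oxygen-bearing ring on C9 should help that carbon accept electron density. The chlorine on C2 was thought to perturb the diene only slightly. The forecaster reasoned that the carbon ring should hold the diene ends close and keep the barrier in check. The forecaster reasoned that swapping two pi bonds for two sigma bonds should release energy, but it thought the new bicyclic skeleton and the lost diene conjugation would give some of that back.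

Now we write the convention on the board: the setting, unless another is named: electronic energy, ωB97M-V/def2-TZVP//B3LYP-D3(BJ)/def2-SVP, the gas phase, with a barrier measured from the separated molecules. For this step the calculation gives a barrier that comes to 13.8 kcal/mol above the separated molecules, in electronic energy at ωB97M-V/def2-TZVP//B3LYP-D3(BJ)/def2-SVP in the gas phase. The blind forecast of 23.0 kcal/mol for the barrier in electronic energy above the separated molecules at ωB97M-V/def2-TZVP//B3LYP-D3(BJ)/def2-SVP in the gas phase proved 9.2 kcal/mol too high.

Where do we count from? The two partners can also sit together in a complex, and from there the same saddle point carries a barrier that comes to 20.8 kcal/mol above the complex of the two partners, in electronic energy at ωB97M-V/def2-TZVP//B3LYP-D3(BJ)/def2-SVP in the gas phase. Counted from the complex of the two partners the barrier in electronic energy at B3LYP-D3(BJ)/def2-SVP in the gas phase is 9.8 kcal/mol higher than counted from the separated molecules. The depth of the complex is no sharp number here: in a double-zeta basis close partners borrow each other's basis functions, and that lowers both the complex and the transition state by a few kcal/mol against the separated molecules.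

Next we keep the geometries and vary the level. The barrier in electronic energy above the separated molecules in the gas phase, always with the saddle point and the minima on both sides as optimised at B3LYP-D3(BJ)/def2-SVP, comes to 8.3 kcal/mol at B3LYP-D3(BJ)/def2-SVP, 14.1 kcal/mol at ωB97X-D/6-311+G(d,p), 16.1 kcal/mol at ωB97X-D/def2-TZVP and 13.8 kcal/mol at ωB97M-V/def2-TZVP. We can hold two of these against the geometry's own level. From B3LYP-D3(BJ)/def2-SVP to ωB97X-D/6-311+G(d,p)//B3LYP-D3(BJ)/def2-SVP the barrier, counted from the separated molecules, rises by 5.8 kcal/mol; both barriers are in electronic energy in the gas phase. Likewise, from B3LYP-D3(BJ)/def2-SVP to ωB97X-D/def2-TZVP//B3LYP-D3(BJ)/def2-SVP the barrier, counted from the separated molecules, rises by 7.8 kcal/mol; both barriers are in electronic energy in the gas phase.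

Last we swap the medium. Acetonitrile comes with two models. At B3LYP-D3(BJ)/def2-SVP, in electronic energy, a conductor-like polarizable continuum model of acetonitrile in place of the gas phase raises the barrier, counted from the separated molecules, by 1.3 kcal/mol. Alongside it, at B3LYP-D3(BJ)/def2-SVP, in electronic energy, the SMD (solvation model based on density) continuum model of acetonitrile in place of the gas phase raises the barrier, counted from the separated molecules, by 2.0 kcal/mol. Toluene comes with the same two models. At B3LYP-D3(BJ)/def2-SVP, in electronic energy, a conductor-like polarizable continuum model of toluene in place of the gas phase moves the barrier, counted from the separated molecules, by 0.7 kcal/mol: the two values count as about the same. Alongside it, at B3LYP-D3(BJ)/def2-SVP, in electronic energy, the SMD (solvation model based on density) continuum model of toluene in place of the gas phase raises the barrier, counted from the separated molecules, by 1.7 kcal/mol.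

So where does the step lead? The step ends with a reaction energy that comes to -10.4 kcal/mol between the minima at the two ends of the path, in electronic energy at ωB97M-V/def2-TZVP//B3LYP-D3(BJ)/def2-SVP in the gas phase. We also note a reaction energy that comes to -6.9 kcal/mol between the minima at the two ends of the path, in electronic energy at B3LYP-D3(BJ)/def2-SVP in the gas phase. The calculation adds a reaction energy that comes to -17.4 kcal/mol between the separate, relaxed molecules of the two sides, in electronic energy at ωB97M-V/def2-TZVP//B3LYP-D3(BJ)/def2-SVP in the gas phase. The blind forecast of -11.0 kcal/mol for the reaction energy in electronic energy between the separate, relaxed molecules of the two sides at ωB97M-V/def2-TZVP//B3LYP-D3(BJ)/def2-SVP in the gas phase proved 6.4 kcal/mol too high.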